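Look at the two structures the way the forecaster did, with nothing but the drawing. The forecaster pictured a single cyclic event in which a three-membered ring opens while a proton crosses from oxygen to nitrogen. What should that cost? The forecaster reasoned that the amidine carbon would be a weak attacker on a saturated carbon, and that the ring carbon would have nothing to expel except its own carbon-carbon bond, but it probably had the roles reversed, since the amidine carbon is the natural electrophile and the ring carbon the nucleophile. It reasoned further that, with no surroundings to help, separated charges would have to be avoided by keeping the proton transfer coupled to the rest. The forecaster thought that the opening of the small ring and the change of the diol carbon into a carbonyl carbon would take something off the cost, so it expected a high barrier that would still stay under that of an unassisted opening. Where would the proton sit? The forecaster expected it roughly midway, and it reasoned that the proton should stay a little closer to oxygen since the ring opening that would make the oxygen acidic should be only partly advanced. As for the look of the saddle point, the forecaster argued that much reorganisation would be needed before the acid group could pay back, while the stable product would pull the saddle back, so it expected a central transition state.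

Now fix the names before you go on: partner A is `O[C:2]1([OH:7])C[CH2:8]1`, which bears C2, H7, O7 and C8, and partner B is `[H]/[N:6]=[CH:3]\N`, which bears C3 and N6. The whole change reads `[H]/[N:6]=[CH:3]\N.O[C:2]1([OH:7])C[CH2:8]1>>N[CH:3]([NH2:6])[CH2:8]C[C:2](O)=[O:7]`. Read the drawing with me. C3-C8 forms and N6-H7 forms, while C8-C2 breaks and O7-H7 breaks. The reacting atoms make a ring of six atoms at the transition state.

Where is the proton in the optimised saddle point? On the nitrogen side you find N6-H7 at 1.09 Å at the transition state, and the same bond ends as N6-H7 at 1.02 Å at the product end of the path. For this distance, the blind forecast of 1.30 Å for N6-H7 at the transition state is 0.21 Å longer than the calculated value. Turn to the oxygen side. The bond starts as O7-H7 at 1.00 Å at the reactant end of the path, and the saddle point has O7-H7 at 1.50 Å at the transition state. The forecast of 1.15 Å for O7-H7 is 0.35 Å shorter than the calculated value.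

What about the carbon skeleton? The geometry shows C3-C8 at 2.45 Å and C8-C2 at 1.82 Å.

How far has each bond come? A convention is needed here: charges are IAO charges and bond orders are Wiberg bond orders in the IAO basis, at B3LYP-D3(BJ)/def2-SVP. For the proton, N6-H7 has covered 70% of the way to its product bond order at the transition state, and O7-H7 has covered 72% of the way to its product bond order. For the carbons, C3-C8 has covered 23% of the way to its product bond order, and C8-C2 has covered 43% of the way to its product bond order. Across all of them, the four forming and breaking bonds have made 52% of their change in bond order on average. On the position of the saddle point along the path, the blind forecast that the transition state would be central holds: this is a central transition state.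

How high is the climb? One more convention comes in: unless something else is named, an energy here is an electronic energy at ωB97M-V/def2-TZVP on geometries from B3LYP-D3(BJ)/def2-SVP in the gas phase, and a barrier is counted from the complex of the two partners. The calculation gives a 32.0 kcal/mol barrier in electronic energy above the complex of the two partners at ωB97M-V/def2-TZVP//B3LYP-D3(BJ)/def2-SVP in the gas phase. Regarding that height, the blind forecast of 38.0 kcal/mol for the barrier in electronic energy above the complex of the two partners at ωB97M-V/def2-TZVP//B3LYP-D3(BJ)/def2-SVP in the gas phase lies 6.0 kcal/mol over the calculated value.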